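The drawn structures already say a good deal about the reacting atoms. In `CC(=O)[N-:1]/[N+:2](C)=[N:6]/C` a chain of three nitrogens runs N1, N2, N6: N1 carries the acetyl group and the formal negative charge, N2 carries a methyl group and the formal positive charge, and N6 carries a methyl group and is drawn with a double bond to N2. In `C=CC[CH:5]=[CH2:9]` the reacting double bond joins C5, which bears the allyl group, to C9, a methylene end. The allyl group keeps its own double bond in the product as drawn.

The reaction as written runs `CC(=O)[N-:1]/[N+:2](C)=[N:6]/C.C=CC[CH:5]=[CH2:9]>>C=CC[C@@H:5]1[N:1](C(C)=O)[N:2](C)[N:6](C)[CH2:9]1`.

The step drawn here, read from left to right, is a 1,3-dipolar cycloaddition of an azimine to an alkene.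

Each end of the nitrogen chain finds a carbon partner: N1 goes to C5, the carbon with the allyl group, and N6 goes to C9, the methylene end. Two bonds form, N6-C9 and N1-C5. In the same drawing, N6-N2 drops to a single bond and C9-C5 drops to a single bond. N2 stays in the middle of the chain and keeps its methyl group, the acetyl group stays on N1, and C5 keeps the allyl group. The product as drawn holds a five-membered ring of three adjacent nitrogens and two adjacent carbons, and it carries no formal charges.

In what comes next, barriers are counted from the complex of the two partners; unless something else is named they are given in electronic energy, in the gas phase, at B3LYP-D3(BJ)/def2-SVP. By bond order is meant the Wiberg bond order in the IAO basis. Along the path the bonds change in one stage.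

On the computed path the pairs to watch are N6 with C9 and N1 with C5: 25% into the stretch of the path in which the bonds change, the electronic energy at B3LYP-D3(BJ)/def2-SVP in the gas phase stands at 8.4 kcal/mol above the complex of the two partners; N6-C9 is 2.43 Å long (bond order 0.13), N1-C5 is 2.46 Å long (0.11).

How high does the path climb above the two partners? The calculation gives a 13.3 kcal/mol barrier in electronic energy above the complex of the two partners at B3LYP-D3(BJ)/def2-SVP in the gas phase. Beside it stands an 18.3 kcal/mol barrier in electronic energy above the complex of the two partners at ωB97M-V/def2-TZVP//B3LYP-D3(BJ)/def2-SVP in the gas phase.

Where on the path does the transition state lie? The transition state lies at 53% of the stretch of the path in which the bonds change. Judged by how far the bond changes have come, the transition state is early.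

The bonds to look at there are again N6-C9 and N1-C5: 53% into the stretch of the path in which the bonds change, the electronic energy at B3LYP-D3(BJ)/def2-SVP in the gas phase stands at 13.3 kcal/mol above the complex of the two partners; N6-C9 is 2.06 Å long (bond order 0.43), N1-C5 is 2.17 Å long (0.34).

The point at 53% of that stretch is not the path's end: its energy stands 43.6 kcal/mol above the minimum at the product end of the path. The calculation finds a reaction energy of -30.3 kcal/mol in electronic energy between the minima at the two ends of the path at B3LYP-D3(BJ)/def2-SVP in the gas phase.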